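Let us start at the board with the two molecules and with what sits on the atoms that react: `O=S(=O)(c1ccccc1)[N:3]=[N+:4]=[N-:9].C[C:5]#[C:6]Br>>C[c:5]1[n:3](S(=O)(=O)c2ccccc2)[n:4][n:9][c:6]1Br`. In the molecule on the left, the chain N3, N4, N9 is drawn with two double bonds. N3 is the atom that bears the sulfonyl group, and the sulfur holds two oxygen atoms and a phenyl ring. In the molecule beside it, C5 and C6 are joined by a triple bond; C5 bears a methyl group and C6 bears a bromine atom. So each end of the triple bond has its own substituent, and the two ends of the nitrogen chain have different neighbours: N3 has sulfur, N9 has only N4.

Now the right-hand side. The product carries a five-membered ring made of three nitrogen atoms and two carbon atoms. Reading the labels around it, N3 is bonded to C5 and N9 is bonded to C6, with the sulfonyl group still on N3, the methyl group still on C5 and the bromine still on C6. Two bonds form, then: N3-C5 and N9-C6. The step drawn here, read from left to right, is a 1,3-dipolar cycloaddition of an azide to an alkyne.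

We want numbers for this step, and two conventions go on the board. Barriers are counted from the complex of the two partners; unless something else is named they are given in electronic energy, in the gas phase, at B3LYP-D3(BJ)/def2-SVP. Charges are IAO charges and bond orders are Wiberg bond orders in the IAO basis. The path runs in one stage.

We take N3 and C5 as one pair and N9 and C6 as the other, and we walk along the path from the reactant end. 24% into the stretch of the path in which the bonds change, the electronic energy at B3LYP-D3(BJ)/def2-SVP in the gas phase stands at 23.1 kcal/mol above the complex of the two partners; N3-C5 is 2.31 Å long (bond order 0.20), N9-C6 is 2.19 Å long (0.26).

Where does the transition state lie? The transition state lies at 28% of the stretch of the path in which the bonds change. How high does it stand? The climb comes out as a barrier in electronic energy above the complex of the two partners at B3LYP-D3(BJ)/def2-SVP in the gas phase that comes to 23.2 kcal/mol. Beside it we write a barrier in electronic energy above the complex of the two partners at ωB97M-V/def2-TZVP//B3LYP-D3(BJ)/def2-SVP in the gas phase that comes to 26.0 kcal/mol. How far have the two forming bonds come at that point? The two forming bonds have made 21% of their change in bond order at the transition state, on average: by that measure (under 40% early, over 60% late) it is early; where it lies on the way, in per cent of the stretch, is another measure.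

Now we go on along the path, with our eyes on C5, C6, N3 and N9. 96% into the stretch of the path in which the bonds change, the electronic energy at B3LYP-D3(BJ)/def2-SVP in the gas phase stands at 35.5 kcal/mol below the complex of the two partners; N3-C5 is 1.53 Å long (bond order 1.08), N9-C6 is 1.39 Å long (1.24). At 96% of that stretch the path is not yet at its end: the energy there lies 25.8 kcal/mol above the minimum at the product end of the path. The calculation gives a reaction energy of -61.3 kcal/mol in electronic energy between the minima at the two ends of the path at B3LYP-D3(BJ)/def2-SVP in the gas phase.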